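`CC[N:4]1[CH2:7][CH2:8][C:3]1=O`

Start with the bonds that have to change, C8-C3 and C7-N4, and read them off the reaction as drawn: `CC[N:4]1[CH2:7][CH2:8][C:3]1=O>>CC[N:4]=[C:3]=O.[CH2:7]=[CH2:8]`. As drawn, from left to right, this step is a [2+2] cycloreversion of a beta-lactam to an alkene and an isocyanate. What happens to those two bonds? C8-C3 breaks, and C7-N4 breaks. What do you start from? The reactant, `CC[N:4]1[CH2:7][CH2:8][C:3]1=O`, is a four-membered ring of N4, C7, C8 and C3. And what sits on those atoms? You find an ethyl group on N4, a carbonyl oxygen on C3, and two hydrogens each on C7 and C8. What do you end with? You get two molecules: in ethene, `[CH2:7]=[CH2:8]`, C8-C7 rises to a double bond, and in the isocyanate, `CC[N:4]=[C:3]=O`, N4-C3 rises to a double bond, with C3 now bearing two double bonds, one to N4 and one to oxygen. Electronic energies in the gas phase, barriers from the reactant at its lowest located minimum; both levels on geometries from B3LYP-D3(BJ)/def2-SVP. Between B3LYP/def2-SVP and B3LYP-D3(BJ)/def2-SVP this step's barrier moves by -0.1 kcal/mol: from 58.7 kcal/mol to 58.6 kcal/mol. The median move among 46 steps of its class computed alike is 0.0 kcal/mol; the middle eight tenths reach from -0.4 kcal/mol to +0.3 kcal/mol: this step lies inside that span. Little comes from the class's median move, 0.0 kcal/mol, so look to the allowance; the B3LYP-D3(BJ)/def2-SVP barrier of a next step computed alike is estimated from its B3LYP/def2-SVP barrier by adding the class's median, and 0.4 kcal/mol is the allowance: in the class itself that held for eight of ten or more of the steps. The bare distance between this step's two barriers is 0.1 kcal/mol; after the median is added the sum, 58.7 kcal/mol, stands 0.1 kcal/mol away, within the allowance. The 46 steps counted include this step.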